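I start from the drawing: `C1C[N+:5]([O-:8])=[CH:4]C1.COC(=O)C[C:2]#[C:1]C>>COC(=O)C[C:2]1=[C:1](C)[C@@H:4]2CCC[N:5]2[O:8]1`. On the left stand two molecules. In the ring molecule, N5 sits with C4 and three methylene groups, and it carries O8. The drawing gives N5 a positive formal charge and O8 a negative one. C4 is double-bonded to N5 and holds one hydrogen. Its other neighbour is a ring methylene. So the reacting end of this molecule is the chain O8, N5, C4. In the other molecule, C1 and C2 are joined by a triple bond. C1 carries a methyl group. C2 carries a methylene group, and that methylene holds the ester group. So the ester group stands one atom away from C2, and the two alkyne carbons bear different groups.

On the right, C4 is bonded to C1 and O8 is bonded to C2.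

As drawn, from left to right, this step is a 1,3-dipolar cycloaddition of a nitrone to an alkyne.

Two bonds form: C4-C1 and O8-C2. C4-N5 drops to a single bond. C1-C2 stands as a double bond in the product. The new ring runs through N5, O8, C2, C1 and C4, and it shares C4-N5 with the old ring. The methyl group stays on C1, and the arm with the ester group stays on C2. C4 keeps its hydrogen and is drawn as a stereocentre.

That settles the drawing. To follow the path I need energies and bond orders, so I fix both now. Unless the sentence names something else, read every energy as electronic energy at B3LYP-D3(BJ)/def2-SVP in the gas phase and every barrier as measured from the complex of the two partners. Also, by bond order is meant the Wiberg bond order in the IAO basis.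

I commit to two pairs of atoms: C4 with C1, and O8 with C2. In the calculation, 3% of the way along the stretch of the path in which the bonds change, the electronic energy at B3LYP-D3(BJ)/def2-SVP in the gas phase lies 10.4 kcal/mol above the complex of the two partners; C4-C1 measures 2.65 Å (bond order 0.06), O8-C2 measures 2.49 Å (0.06).

How high is the top of the climb? The calculation finds a barrier of 20.6 kcal/mol at B3LYP-D3(BJ)/def2-SVP in the gas phase, in electronic energy, above the complex of the two partners. Right beside it stands a barrier of 23.2 kcal/mol at ωB97M-V/def2-TZVP//B3LYP-D3(BJ)/def2-SVP in the gas phase, in electronic energy, above the complex of the two partners.

Where does the transition state lie on the way? On the computed path, 41% of the stretch of the path in which the bonds change lies before the transition state.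

How far have the two forming bonds come at that point? At the transition state the two forming bonds stand, on average, at 33% of their change in bond order; under 40% counts as early and over 60% as late, so it is early; the per cent of the stretch measures something else, the place on the way. Along the path the bonds change in one stage.

I move on and return to the same pairs, C4 with C1 and O8 with C2. On the computed path, 75% of the way along the stretch of the path in which the bonds change, the electronic energy at B3LYP-D3(BJ)/def2-SVP in the gas phase lies 0.2 kcal/mol below the complex of the two partners; C4-C1 measures 1.77 Å (bond order 0.81), O8-C2 measures 1.71 Å (0.75).

By the calculation, the point at 75% of that stretch is not the path's end: its energy stands 36.0 kcal/mol above the minimum at the product end of the path. The step comes out with a -36.2 kcal/mol reaction energy at B3LYP-D3(BJ)/def2-SVP in the gas phase, in electronic energy, between the minima at the two ends of the path.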